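`C=C(C)[C-:4](C)[NH+:9]=[CH2:2].[CH4:8]`

Start with the bonds that have to be made and broken: C4-H8 and C2-C8 are to be made, C8-H8 is to be broken. You can read them off the reaction as drawn: `C=C(C)[C-:4](C)[NH+:9]=[CH2:2].[CH4:8]>>C=C(C)[CH:4](C)[NH:9][CH2:2][CH3:8]`. A carbon-carbon bond forms, a carbon-hydrogen bond forms, a carbon-hydrogen bond breaks and a carbon-nitrogen double bond becomes a single bond: this step and the other members of its class, steps that start from two molecules, taken from a public data set and computed anew, share this pattern of bonds. The sorting looks at the changing bonds and at which of them share an atom, at nothing beyond in the molecules; the members hold up to 9 non-hydrogen atoms.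

What are the two molecules? The second is methane, and its carbon C8 carries H8 among its four hydrogens. The first is built on a unit of three heavy atoms, C4, N9 and C2, with a formal negative charge on C4 and a formal positive charge on N9. What sits on that unit? C4 bears a methyl group and an isopropenyl group, and no hydrogen as drawn. N9 bears one hydrogen and is joined to C4 by a single bond and to C2 by a double bond. C2 is a methylene end. What happens to the methane? C8-H8 breaks, H8 ends up on C4 and C8 ends up on C2. C2-N9 drops to a single bond. At the saddle point the reacting atoms C4, H8, C8, C2 and N9 form a ring of five atoms. What is new in the product? C4 now bears a hydrogen, C2 and C8 make up an ethyl group on N9, and both formal charges are gone, which leaves a neutral secondary amine.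

Electronic energies in the gas phase, barriers from the separated molecules; both levels on geometries from B3LYP-D3(BJ)/def2-SVP. This step's barrier is 46.1 kcal/mol at M06-2X/def2-TZVP and 43.6 kcal/mol at ωB97M-V/def2-TZVP: it moves by -2.5 kcal/mol. Over 54 steps of the class, computed alike, that change has a median of -1.4 kcal/mol; its middle eight tenths run from -2.1 kcal/mol to -0.5 kcal/mol: this step lies under the lower end of that span. For a next step of this class computed alike, add the class's median to its barrier at M06-2X/def2-TZVP and allow 0.9 kcal/mol either way for the barrier at ωB97M-V/def2-TZVP: the sum lay that near in eight of ten or more of the steps counted. Left as it stands, this step's 46.1 kcal/mol at M06-2X/def2-TZVP lies 2.5 kcal/mol from its barrier at ωB97M-V/def2-TZVP; once the median is added the distance is 1.1 kcal/mol (the sum: 44.7 kcal/mol): outside the allowance. This step is one of the 54 steps counted.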